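`CCC[C:7](CCC)=[C:6]=O.[CH:1]#[CH:8]>>CCC[C:7]1(CCC)[C:6](=O)[CH:1]=[CH:8]1`

`O=[C:6]=[C:7](F)F.[CH:1]#[CH:8]>>O=[C:6]1[C:7](F)(F)[CH:8]=[CH:1]1`

As drawn, from left to right, either reaction is a [2+2] cycloaddition of a ketene with an alkyne to a cyclobutenone.

In both reactions the alkyne partner is the same, an unsubstituted alkyne with one hydrogen on each of C1 and C8, and the ketene has the same cumulated core, in which C6 carries the oxygen and is double-bonded to C7. Two bonds form in each reaction: C7-C8 joins the substituted ketene carbon to one alkyne carbon, and C6-C1 joins the central ketene carbon to the other alkyne carbon. No bond is lost entirely. C7-C6 drops to a single bond, and C1-C8, triple in the alkyne, is a double bond in the product. The one change lies in the ketene. In the propyl member C7 bears two propyl groups, each a straight chain of three carbons joined through its end carbon, and in the fluoro member C7 bears two fluorine atoms. These groups sit directly on C7, an atom that gains a bond in the reaction. Each product is a four-membered ring of carbon atoms, a cyclobutenone. The ring runs from C6 to C7, on to C8 and C1, and back to C6, with the carbonyl group at C6 and the saturated ring carbon at C7.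

Both kinds of energy rest on the geometries computed at B3LYP-D3(BJ)/def2-SVP, and the harmonic frequencies are computed there too; all barriers here come from one level, B3LYP-D3(BJ)/def2-SVP, in the gas phase; which barrier is the lower is said only for gaps over 1.0 kcal/mol; the two barriers have one kind of zero: the separated molecules; a zero-point-corrected energy holds the electronic energy and the zero-point energy of the harmonic vibrations.

In electronic energy, the propyl member has a barrier of 25.9 kcal/mol and the fluoro member one of 6.3 kcal/mol, a gap of 19.6 kcal/mol with the fluoro member as the lower.

In the zero-point-corrected energy one finds a barrier of 26.1 kcal/mol for the propyl member and of 6.8 kcal/mol for the fluoro member; the gap is 19.3 kcal/mol, and the lower barrier is the fluoro member's.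

The propyl member's barrier moves by +0.2 kcal/mol from electronic energy to the zero-point-corrected energy, the fluoro member's by +0.5 kcal/mol; taken as the fluoro member's barrier less the propyl member's, the gap is -19.6 kcal/mol in electronic energy and -19.3 kcal/mol in the zero-point-corrected energy, a move of 0.3 kcal/mol.

Across 60 counted pairs of 53 reactions in this class, the sizes of the moves have these medians: 0.4 kcal/mol for a barrier, 0.2 kcal/mol for a gap; for eight of ten gaps the move is 0.4 kcal/mol or less; 50 of the pairs have a gap that is called in electronic energy: in the zero-point-corrected energy the order is kept in 47 of these, turned round in none and too close to call in 3; the count holds this pair too.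

Should a further pair of this class come up, take the gap in electronic energy as the estimate of the gap in the zero-point-corrected energy, usually to within 0.4 kcal/mol; a single barrier is another matter: its median move, 0.4 kcal/mol, is at least twice the gap's, 0.2 kcal/mol; what is counted is how the change of the kind of energy carries through a pair, not the error of the harmonic treatment.

This pair's gap moves by 0.3 kcal/mol, within the 0.4 kcal/mol that eight of ten keep; the order of the two holds, with the fluoro member the lower in electronic energy as in the zero-point-corrected energy.

How often such an estimate holds was counted on some computed cases of the class; for further cases it may hold less often.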